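Start with the groups on the reacting atoms. In `CO[c:4]1[cH:8][cH:5]o[cH:1]1` a ring oxygen joins C1 and C5, and a methoxy group stands on C4, the neighbour of C1. C8, between C4 and C5, bears only hydrogen. In `COC(=O)[CH:7]=[CH2:9]` the methyl ester group stands on C7, while C9 is a plain methylene end.

Which bonds must change to reach `COC(=O)[C@@H:7]1[C@H:1]2O[C@H:5]([CH:8]=[C:4]2OC)[CH2:9]1`? C5-C9 forms and C1-C7 forms, so the ester-bearing carbon ends up next to the carbon that adjoins the methoxy-bearing one. C8-C4 rises to a double bond. C5-C8 drops to a single bond, C4-C1 drops to a single bond, and C9-C7 drops to a single bond. The oxygen stays where it was and now bridges C1 and C5 in a bicyclic frame.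

What shape does the saddle point have? The reacting atoms form a ring of six atoms there, C1, C4, C8, C5, C9 and C7, and the arrangement is endo, with the acrylate s-cis. This saddle point and the minima on both sides of it were optimised at B3LYP-D3(BJ)/def2-SVP; each further level is a single point on those structures.

How high is the barrier, and how does its value depend on the level that is named with it? A convention comes before any value: energies are given in electronic energy at B3LYP-D3(BJ)/def2-SVP in the gas phase, unless something else is named, and a barrier is counted from the separated molecules.

At the level of the geometries themselves the calculation finds a barrier in electronic energy above the separated molecules at B3LYP-D3(BJ)/def2-SVP in the gas phase that comes to 8.2 kcal/mol.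

What do the two single-point levels say of the same saddle point? One of them yields a barrier in electronic energy above the separated molecules at M06-2X/def2-TZVP//B3LYP-D3(BJ)/def2-SVP in the gas phase that comes to 12.9 kcal/mol. The other one puts in its place a barrier in electronic energy above the separated molecules at ωB97X-D/6-311+G(d,p)//B3LYP-D3(BJ)/def2-SVP in the gas phase that comes to 13.5 kcal/mol.

What of the energy of the whole step? The optimisation level has a reaction energy of -17.5 kcal/mol in electronic energy between the separate, relaxed molecules of the two sides at B3LYP-D3(BJ)/def2-SVP in the gas phase. The single points come out as a reaction energy of -17.9 kcal/mol in electronic energy between the separate, relaxed molecules of the two sides at M06-2X/def2-TZVP//B3LYP-D3(BJ)/def2-SVP in the gas phase and as a reaction energy of -20.7 kcal/mol in electronic energy between the separate, relaxed molecules of the two sides at ωB97X-D/6-311+G(d,p)//B3LYP-D3(BJ)/def2-SVP in the gas phase.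

How large is each shift of the barrier against the geometry's own level? Taken in the same order, in electronic energy in the gas phase, the change from B3LYP-D3(BJ)/def2-SVP to M06-2X/def2-TZVP//B3LYP-D3(BJ)/def2-SVP raises the barrier, counted from the separated molecules, by 4.7 kcal/mol. For the remaining level, in electronic energy in the gas phase, the change from B3LYP-D3(BJ)/def2-SVP to ωB97X-D/6-311+G(d,p)//B3LYP-D3(BJ)/def2-SVP raises the barrier, counted from the separated molecules, by 5.2 kcal/mol.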